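Question: which bonds change in each of the two computed steps laid end to end between ethanol plus a partner with two cumulated double bonds and a four-membered cyclic ether, how far has each bond come at its saddle point, and how high do the saddle points lie?

The starting side holds two molecules, `CCO` and `N=C=CN`, written with labels as `C[CH2:5][OH:7]` and `N[CH:8]=[C:9]=[NH:1]`. In the alcohol, C5 carries a methyl group, the hydrogen H5 and the oxygen O7, and O7 carries H7. In the partner, C9 stands in the middle of the two cumulated double bonds, one to the nitrogen N1 and one to C8, and C8 bears an amino group. In step 1 H5-C9 and H7-N1 form and C5-H5 and O7-H7 break. H5 and H7 are bonded to the alcohol on the reactant side and to the partner on the product side. At the saddle point the reacting atoms H5, C5, O7, H7, N1 and C9 form a ring of six atoms.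

The product side holds two molecules, `CC=O` and `N/C=C/N`, with labels `C[CH:5]=[O:7]` and `N/[CH:8]=[CH:9]/[NH2:1]`. In the product C5-O7 rises to a double bond and N1-C9 drops to a single bond. The alcohol has become an aldehyde. The partner has become an alkene with an amino group on each carbon of the remaining carbon-carbon double bond, the two groups drawn trans.

How far has each of the four bonds to hydrogen come at the saddle point? In what comes next, by bond order is meant the Wiberg bond order in the IAO basis, by charge the IAO charge, at B3LYP-D3(BJ)/def2-SVP on the data set's geometries. The calculation finds a bond order of 0.36 for H5-C9 at the saddle point of step 1 and a bond order of 0.46 for H7-N1, the forming pair. The breaking pair shows a bond order of 0.56 for C5-H5 and a bond order of 0.43 for O7-H7. The two bonds that only change their order stand at a bond order of 1.25 for C5-O7 and a bond order of 1.51 for N1-C9. The distances in this ring are 1.43 Å for H5-C9 and 1.27 Å for H7-N1 and 1.29 Å for C5-H5 and 1.21 Å for O7-H7.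

How high is this saddle point? All energies here are electronic energies, without zero-point or thermal corrections, at B3LYP-D3/TZVP in the gas phase; a barrier counts from the side before its step, each molecule optimised on its own. The energies are the RGD1 data set's own, at B3LYP-D3/TZVP; the set tied each saddle point to its reaction by a trained classifier and reports no path followed from any of them at a DFT level; bond orders and charges are ours, at B3LYP-D3(BJ)/def2-SVP on its geometries. The optimised structures give a barrier of 23.2 kcal/mol for step 1. The aldehyde and the alkene come with a reaction energy of -13.7 kcal/mol for step 1. The way back meets a reverse barrier of 36.9 kcal/mol for step 1.

Which of several like atoms carries a label into the next step is our convention, no finding; otherwise an atom keeps its label throughout.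

The second step has `C[CH:5]=[O:7]` and `N/[CH:8]=[CH:9]/[NH2:1]` as its reactant side. The aldehyde offers the double bond between C5 and O7, the alkene the double bond between C8 and C9. C9 bears the amino nitrogen N1, and C8 bears the amino group that carries no label. In step 2 C5-C8 and O7-C9 form. At the saddle point the reacting atoms C5, O7, C9 and C8 form a ring of four atoms.

The product side is one molecule, `CC1OC(N)C1N`, with labels `C[CH:5]1[O:7][CH:9]([NH2:1])[CH:8]1N`. It has a four-membered ring of one oxygen and three carbons. Around that ring O7 is bonded to C5 and to C9, and C8 is bonded to C5 and to C9. C5 bears the methyl group, and C8 and C9 bear an amino group each. In the product C8-C9 drops to a single bond, and C5-O7 drops to a single bond.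

Which of the two new ring bonds has come further at the saddle point? Computed for them are a bond order of 0.75 for C5-C8 at the saddle point of step 2 and a bond order of 0.20 for O7-C9. The former double bonds show a bond order of 1.07 for C8-C9 and a bond order of 1.22 for C5-O7. The corresponding distances are 1.67 Å for C5-C8 and 2.36 Å for O7-C9. For the energy, the data set's structures give a barrier of 26.1 kcal/mol for step 2. Ring closure comes with a reaction energy of -12.3 kcal/mol for step 2. Opening the ring in the reverse direction meets a reverse barrier of 38.5 kcal/mol for step 2.

Now the chain as a whole. The numbers do not say that a molecule would take this road: the data set holds each step as an entry of its own, and the joining is ours: one entry's product side is the next entry's reactant side, and its energies in the two entries agree within 0.05 kcal/mol. From the first structure to the last, by the labels: H5-C9, H7-N1, C5-C8 and O7-C9 are there at the end and were not at the start; C5-H5 and O7-H7 were there at the start and are not at the end. Two things are open. Is each saddle point tied to its two drawn sides when a descent from it is computed? Is there a structure between the two entries that neither of them holds?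

How high does the second saddle point lie once the steps are laid end to end? The products of step 1 lie 13.7 kcal/mol below the starting molecules; step 2's barrier is 26.1 kcal/mol; so its saddle point lies 12.4 kcal/mol above the starting molecules. Which point lies highest? On this, the highest point of this chain is the saddle point of step 1, 23.2 kcal/mol above the starting molecules. Which rise is the largest? Here the largest rise from a point of this chain to a later saddle point is 26.1 kcal/mol, from the products of step 1 to the saddle point of step 2. As for the four-membered ring, this chain ends 26.0 kcal/mol below the starting molecules. On the two barriers side by side: step 2's barrier, 26.1 kcal/mol, is the largest, but step 1's, 23.2 kcal/mol, lies within 3.0 kcal/mol of it: no step of this chain is called the slowest.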